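For the reaction `c1ccc([C:7]#[N+:9][S-:3])cc1.CO[C:1]#[C:6]C>>CO[c:1]1[c:7](-c2ccccc2)[n:9][s:3][c:6]1C` and the three other members of its series, which differ in the group on C1, how high is the barrier, and which other quantity goes along with it?

Two bonds have to be made, C7-C1 and S3-C6, and the drawing shows no bond that breaks. C7-N9 and C1-C6, each a triple bond in its starting partner, become bonds of the new ring. The partner common to all four members is `[S-:3][N+:9]#[C:7]c1ccccc1`: a phenyl group on C7, C7 triply bound to N9, a formal positive charge on N9 and a formal negative charge on S3. The atoms S3 and C7 are the two ends of this chain, and each takes up a new bond. The other partner is an alkyne with a methyl group on C6 and the varied group on C1. Each product holds a five-membered ring with one sulfur and one nitrogen atom side by side. The ring runs S3, N9, C7, C1, C6 and back to S3.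

The methyl group on C6 is the same in all four members, and so is the phenyl group on C7. What differs sits on C1 alone, the alkyne carbon that meets C7, while S3 meets the methyl-bearing C6 in every member. The four alkynes fall into two pairs by the atom bound to C1. In `C[C:6]#[C:1]OC`, the methoxy member, and `C[C:6]#[C:1]SC`, the methylthio member, C1 carries oxygen and sulfur respectively, each with a methyl group behind it. In `C[C:6]#[C:1]C(F)F`, the difluoromethyl member, and `C[C:6]#[C:1]CO`, the hydroxymethyl member, C1 carries a carbon. That carbon bears two fluorine atoms and a hydrogen in the difluoromethyl member, a hydroxyl group and two hydrogens in the hydroxymethyl member.

How high is the barrier in each pair? In what comes, energies are given in electronic energy at ωB97M-V/def2-TZVP//B3LYP-D3(BJ)/def2-SVP in the gas phase and a barrier is counted from the complex of the two partners, unless something else is named. Take the pair joined to C1 through oxygen and sulfur: the barrier in electronic energy above the complex of the two partners at ωB97M-V/def2-TZVP//B3LYP-D3(BJ)/def2-SVP in the gas phase for the methylthio member, 18.1 kcal/mol, is lower than that for the methoxy member, 20.1 kcal/mol. For the pair joined to C1 through carbon, the calculation finds that the barrier in electronic energy above the complex of the two partners at ωB97M-V/def2-TZVP//B3LYP-D3(BJ)/def2-SVP in the gas phase for the difluoromethyl member, 17.6 kcal/mol, is lower than that for the hydroxymethyl member, 19.1 kcal/mol. The series as a whole covers a range of 2.5 kcal/mol between the lowest and the highest value of the barrier in electronic energy above the complex of the two partners at ωB97M-V/def2-TZVP//B3LYP-D3(BJ)/def2-SVP in the gas phase in the series.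

Which quantity changes from member to member along with these barriers? The reaction energy comes next. In rising order of the reaction energy in electronic energy between the minima at the two ends of the path at ωB97M-V/def2-TZVP//B3LYP-D3(BJ)/def2-SVP in the gas phase: the methoxy member, -84.5 kcal/mol; the difluoromethyl member, -79.9 kcal/mol; the methylthio member, -77.4 kcal/mol, and the hydroxymethyl member, -76.9 kcal/mol, about the same. Does the reaction energy go along with the barrier here? Among the four members, in two of the three pairs that differ in both, the lower barrier in electronic energy above the complex of the two partners at ωB97M-V/def2-TZVP//B3LYP-D3(BJ)/def2-SVP in the gas phase goes with the higher reaction energy between the minima at the two ends of the path, in the other one with the lower: the two do not go one way together.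

The next place to look is the transition state. For this part, bond orders are Wiberg bond orders in the IAO basis, at B3LYP-D3(BJ)/def2-SVP. The transition state is early in all four members. How far have the two new bonds come there? In the pair bound through oxygen and sulfur, the two forming bonds have made 18% of their change in bond order on average at the transition state of the methoxy member, and the two forming bonds have made 19% of their change in bond order on average at the transition state of the methylthio member. In the pair bound through carbon, the two forming bonds have made 19% of their change in bond order on average at the transition state of the difluoromethyl member, and the two forming bonds have made 19% of their change in bond order on average at the transition state of the hydroxymethyl member.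

Does one of C7-C1 and S3-C6 run in front of the other? C7-C1 and S3-C6 are about equally far along at the transition state of the methoxy member, and S3-C6 and C7-C1 are about equally far along at the transition state of the methylthio member. At the transition state of the difluoromethyl member, S3-C6 and C7-C1 are about equally far along, and at the transition state of the hydroxymethyl member, S3-C6 and C7-C1 are about equally far along. One figure for how evenly the two bonds change is the synchronicity. The optimised structures carry a synchronicity of 0.97 at the transition state of the methoxy member and a synchronicity of 0.93 at the transition state of the methylthio member. The pair bound through carbon carries a synchronicity of 0.95 at the transition state of the difluoromethyl member and a synchronicity of 0.99 at the transition state of the hydroxymethyl member.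

Now the distances themselves. For the new bond S3-C6 the calculation has an S3-C6 distance of 2.78 Å at the transition state of the methoxy member and an S3-C6 distance of 2.67 Å at the transition state of the methylthio member. The pair bound through carbon has an S3-C6 distance of 2.68 Å at the transition state of the difluoromethyl member and an S3-C6 distance of 2.71 Å at the transition state of the hydroxymethyl member. Then comes the other new bond. In rising order of the length of C7-C1 at the transition state: the methoxy member, 2.30 Å, and the hydroxymethyl member, 2.31 Å, about the same; the difluoromethyl member, 2.35 Å, and the methylthio member, 2.36 Å, about the same. And the C7-C1 distance at the transition state: does it go along with the barrier? Among the four members, in every pair that differs in both, the lower barrier in electronic energy above the complex of the two partners at ωB97M-V/def2-TZVP//B3LYP-D3(BJ)/def2-SVP in the gas phase goes with the longer C7-C1 distance at the transition state.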